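The groups next to the metal set the scene, and the whole step stands here: `COc1ccc2c(c1)[C:8](=[O:6])[C@H]([OH:7])[C@H](/C=C/c1ccccc1)O2.[IrH+:5]<-1<-2<-3<-45(<-[c]6([c-]1(C)[c]2(C)[c]4([c]63C)C)C)<-[NH2:1]CC[N:9]5S(c1ccc(cc1)C)(=[O:3])=O>>COc1ccc2c(c1)[C@@H:8]([OH:6])[C@H]([OH:7])[C@H](/C=C/c1ccccc1)O2.[Ir+:5]1<-2<-3<-4<-5(<-[c]6([c]2(C)[c]3([c-]5(C)[c]64C)C)C)[N:9](S(c2ccc(C)cc2)(=[O:3])=O)CC[NH:1]1`. In the starting complex Ir5 bears pentamethylcyclopentadienyl and a tosylated ethylenediamine. Arrows mark ligand atoms that lend electrons to the metal, and arrows from neighbouring carbons stand together for one side-on hold. Structures and energies are those of a neural network potential, OrbMol v2. Read the drawing from the metal outward. Ir5 also carries the hydride H5, and Ir5 is bonded to both nitrogens of the diamine. N1 carries the proton H1, and N9 carries the sulfonyl group with its oxygen O3 and its tolyl ring. The partner is a ketone in a ring that holds one oxygen and is fused to a benzene ring with a methoxy group. C8 bears O6, the carbon next to C8 carries a hydroxyl group with H7, and the carbon after that carries a styryl group. The step is a transfer of two hydrogens, one from iridium and one from nitrogen, to a carbonyl group. As the drawing has it, C8-H5 and O6-H1 form, and Ir5-H5 and N1-H1 break. The ketone ends as a diol on neighbouring ring carbons, and the diamine stays on Ir5 through N1 and N9. The whole is neutral, as the charges drawn on the metal and on its ring cancel. At the start and at the end the two molecules form a single complex.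

The drawing leaves some things open. How far has each hydrogen gone at the top of the path? In the first minimum Ir5-H5 is 1.58 Å, at the transition state 1.90 Å. At the transition state C8-H5 is 1.21 Å, in the second minimum 1.10 Å. At the transition state the angle Ir5-H5-C8 comes to 151°. In the first minimum N1-H1 is 1.02 Å, at the saddle point 1.16 Å. The hydride still bridges metal and carbon at the transition state, nearer to carbon, while the proton is on the move. O6-H1 is 0.98 Å in the second minimum. No length is given for O6-H1 at the saddle, where the method is less certain.

What happens to the ketone and to the grip of the metal on its nitrogens? O6-C8 passes from 1.22 Å in the first minimum to 1.33 Å at the saddle point and to 1.42 Å in the second minimum. Ir5-N1 comes to 2.10 Å at the saddle point, against 2.15 Å in the first minimum and 2.00 Å in the second minimum. Ir5-N9 goes from 2.17 Å through 2.09 Å at the saddle to 2.02 Å.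

Where does H7 sit along the way, beside N9 or beside O3? The distance H7···N9 is 1.8 Å in the first minimum, 2.5 Å in the transition structure and 2.6 Å in the second minimum. At the saddle point H7···O3 stands at 2.1 Å; it is 3.1 Å in the first minimum and 2.7 Å in the second minimum.

OrbMol v2 aims to copy ωB97M-V/def2-TZVPD, and a small network taught at this level on similar steps corrected the electronic energies. What does the climb cost, and where does the step end? Energies are gas-phase electronic energy, measured from the starting minimum. The path crosses a saddle point 16.6 kcal/mol above the start. The barrier starts from a single arrangement and conformer of the partners, and a lower one may exist. The end lies 4.9 kcal/mol above the start, and that leaves 11.7 kcal/mol for the reverse step. Electronic energies hold no zero-point energy, while a hydrogen moves in this step.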